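In `O=C(C(F)(F)F)[C:2]1=[CH:5][CH:8]=[CH:6]C[CH2:9]1>>O=C(C(F)(F)F)[C:2]1=[CH:9]C[CH2:6][CH:8]=[CH:5]1`, the bond to be made is H9-C6 and the bond to be broken is H9-C9. The step drawn here, read from left to right, is a [1,5]-sigmatropic hydrogen shift. The reactant is a six-membered carbon ring with two double bonds, C2-C5 and C8-C6, joined through the single bond C5-C8, and these four carbons make up a conjugated diene. C9 is a methylene carbon: it carries H9 and a second hydrogen, and it is bonded to C2 and to an unlabelled methylene carbon of the ring. That unlabelled carbon is bonded in turn to C6, and this closes the ring. C5, C8 and C6 each bear one hydrogen. C2 bears no hydrogen; its substituent is a ketone group, and the carbonyl carbon of that group carries a trifluoromethyl group. Read along the ring, C9, C2, C5, C8 and C6 form a chain of five carbons, and H9 passes from one end of this chain to the other. In the same step, C9-C2 rises to a double bond and C5-C8 rises to a double bond, while C2-C5 drops to a single bond and C8-C6 drops to a single bond. The product has a new conjugated diene running through C9, C2, C5 and C8, with C2 as one of its inner carbons, still bearing the ketone group. C9 keeps one hydrogen, and C6 is a new methylene carbon that holds the former H9 and a second hydrogen, next to the unlabelled methylene carbon. Counted from the reactant at its lowest located minimum: electronic energies, gas phase, geometries from B3LYP-D3(BJ)/def2-SVP throughout. +0.9 kcal/mol: by so much this step's barrier moves from B3LYP-D3(BJ)/def2-SVP, 45.3 kcal/mol, to B3LYP-D3(BJ)/def2-TZVP, 46.2 kcal/mol. Its class, 502 steps computed alike, has a median of +1.4 kcal/mol for that change, with eight of ten from +0.7 kcal/mol to +1.9 kcal/mol: this step lies inside that span. In eight of ten or more of these steps the class's median, added to the barrier at B3LYP-D3(BJ)/def2-SVP, gave the barrier at B3LYP-D3(BJ)/def2-TZVP to within 0.7 kcal/mol: on a next step of the class computed alike allow for that much. On this step itself 45.3 kcal/mol with the median added gives 46.7 kcal/mol, 0.5 kcal/mol from the 46.2 kcal/mol at B3LYP-D3(BJ)/def2-TZVP: within that allowance.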